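The diene `C/[CH:3]=[CH:2]/[CH:6]=[CH:5]/Cl` carries a methyl group on its terminal carbon C3 and a chlorine atom on its other terminal carbon, C5. The inner carbons C2 and C6 bear hydrogen alone. In the aldehyde `[O:8]=[CH:9]Cc1ccc(Br)cc1`, the carbonyl carbon C9 is attached to a methylene group, and that methylene group leads to a bromophenyl ring. The whole step is drawn as `C/[CH:3]=[CH:2]/[CH:6]=[CH:5]/Cl.Brc1ccc(C[CH:9]=[O:8])cc1>>C[C@@H:3]1[CH:2]=[CH:6][C@H:5](Cl)[C@@H:9](Cc2ccc(Br)cc2)[O:8]1`. The step drawn here, read from left to right, is a hetero-Diels-Alder reaction of a diene with a heterodienophile.

Two bonds form, C5-C9 and C3-O8, and a six-membered ring closes in the product. C6-C2 rises to a double bond, C5-C6 drops to a single bond, C2-C3 drops to a single bond, and C9-O8 drops to a single bond. In the product, C3 still bears its methyl group, C5 its chlorine atom and C9 its methylene group.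

The saddle point and the minima on both sides were optimised at B3LYP-D3(BJ)/def2-SVP. At the saddle point the reacting atoms form a ring of six atoms, and the transition state is exo. M06-2X/6-31G(d) and ωB97M-V/def2-TZVP enter as single points on those geometries. This discussion concerns that one saddle point. What does each change of level do to its barrier? How high is the barrier at each level? And what is the energy of the whole reaction at each?

From here on, unless something else is named, barriers are counted from the separated molecules and given in electronic energy, in the gas phase, at B3LYP-D3(BJ)/def2-SVP. Starting from the geometry's own level, in electronic energy in the gas phase, the change from B3LYP-D3(BJ)/def2-SVP to M06-2X/6-31G(d)//B3LYP-D3(BJ)/def2-SVP raises the barrier, counted from the separated molecules, by 3.3 kcal/mol. For the second single-point level, in electronic energy in the gas phase, the change from B3LYP-D3(BJ)/def2-SVP to ωB97M-V/def2-TZVP//B3LYP-D3(BJ)/def2-SVP raises the barrier, counted from the separated molecules, by 6.3 kcal/mol. As for the barriers themselves, level after level on the same structures (the saddle point and the minima on both sides, from B3LYP-D3(BJ)/def2-SVP), the barrier in electronic energy above the separated molecules in the gas phase reads 13.6 kcal/mol at B3LYP-D3(BJ)/def2-SVP, 16.9 kcal/mol at M06-2X/6-31G(d) and 19.9 kcal/mol at ωB97M-V/def2-TZVP.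

Now the other end of the path, the product `C[C@@H]1C=C[C@H](Cl)[C@@H](Cc2ccc(Br)cc2)O1`. The calculation assigns the step a -29.9 kcal/mol reaction energy at B3LYP-D3(BJ)/def2-SVP in the gas phase, in electronic energy, between the separate, relaxed molecules of the two sides. Beside that stands a -35.9 kcal/mol reaction energy at M06-2X/6-31G(d)//B3LYP-D3(BJ)/def2-SVP in the gas phase, in electronic energy, between the separate, relaxed molecules of the two sides. Next comes a -30.8 kcal/mol reaction energy at ωB97M-V/def2-TZVP//B3LYP-D3(BJ)/def2-SVP in the gas phase, in electronic energy, between the separate, relaxed molecules of the two sides.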